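How high is the barrier for this step, `c12ccc(cc2nc[nH]1)C(N[C@]1(c2ccc(cc2)OC(F)(F)F)CCO[c:8]2[cH:1][cH:6]cnc12)=O.[CH3:2]>>c1c(ccc(c1)OC(F)(F)F)[C@@]1(C2=NC=[CH:6][C@@H:1]([C:8]2OCC1)[CH3:2])NC(c1ccc2[nH]cnc2c1)=O`, and how long is the new bond at the saddle point?

On seeing these structures, the forecaster pictured a small, slightly nucleophilic methyl radical adding to C1 of the fused pyridine. The change drawn is an addition of a small carbon radical to a ring carbon of a six-membered aromatic ring. Let us read the drawing with care before any number. C1-C2 is the one bond drawn as forming. In the product C1 carries the methyl group and one hydrogen, and C8, which bears the ring oxygen, is drawn as the radical carbon.

Now to the barrier, one argument at a time. The forecaster reasoned that the cost to the ring would be partly offset by the new sigma bond. The forecaster thought the pyridine nitrogen would help a little, since it should lower the ring's acceptor orbital and hold spin at the position para to the attack. The ether oxygen on C8 should offer slight stabilisation, but its electron donation would work mildly against a nucleophilic radical. The forecaster concluded that these effects would roughly cancel and leave a small net lowering relative to benzene. It judged that C1 would be easy to reach, with only a hydrogen there and the large groups on the far side of the ring. The forecaster assumed that the large substrate would offer weak dispersion attraction to the incoming methyl, and that this would slightly lower the barrier. From these arguments the forecaster inferred a single value for the barrier. The forecaster reasoned that the step should be exothermic but not strongly so, and that the transition state should therefore be early with the forming bond long.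

Now the calculation. The origin of both geometries and energies is a neural network potential, OrbMol v2. For the energies, the measure is gas-phase electronic energy, from the separate molecules. This step has a 7.0 kcal/mol barrier, and the blind guess of 7.5 kcal/mol for the barrier was 0.5 kcal/mol too high. Next comes a -19.6 kcal/mol reaction energy between the separated, relaxed molecules of both sides. The path started from a single starting conformer.

Let us turn to the geometry. Two ring bonds meet at C1. One of them gives C8-C1 measuring 1.39 Å at the start of the path, a C8-C1 distance of 1.41 Å at the saddle and a C8-C1 distance of 1.49 Å at the path's product end. The other gives a C1-C6 distance of 1.38 Å at the start of the path, a C1-C6 distance of 1.40 Å at the transition state and a C1-C6 distance of 1.49 Å at the end of the path. The new bond shows C1-C2 measuring 1.54 Å at the path's product end. The same bond gives C1-C2 of length 2.21 Å in the transition state, and the guess of 2.29 Å for C1-C2 proved 0.08 Å too long. The potential was trained to match ωB97M-V with def2-TZVPD. One shift fitted to DFT on like steps raised the energy of the separated reactants by four tenths of a kcal/mol.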